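What actually happens when these two molecules meet, and how high is the barrier to it?

Let us read the structures as drawn, beginning with the groups at the reacting atoms: `C[C:6]#[N+:8][O-:7].c1coc([CH:2]=[O:5])n1>>C[C:6]1=[N:8][O:7][C@@H:2](c2ncco2)[O:5]1`.

As drawn, from left to right, this step is a 1,3-dipolar cycloaddition of a nitrile oxide to a carbonyl group.

In the left-hand molecule, `C[C:6]#[N+:8][O-:7]`, a methyl group sits on C6, and that carbon is joined by a triple bond to N8, which carries a formal positive charge. N8 also holds O7, which carries a formal negative charge. The chain of C6, N8 and O7 thus has a carbon at one end and an oxygen at the other.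

The partner, `[O:5]=[CH:2]c1ncco1`, is an aldehyde. Its carbon, C2, holds a hydrogen and is double-bonded to O5. The remaining substituent on C2 is an oxazole ring, attached through the ring carbon that stands between the ring oxygen and the ring nitrogen. The methyl group and the oxazole ring both stand unchanged in the product.

Now the bonds. Two bonds form: C6-O5 forms between the carbon end of the chain and the aldehyde oxygen, and O7-C2 forms between the oxygen end of the chain and the aldehyde carbon. C6-N8 drops to a double bond, and O5-C2 drops to a single bond. The formal charges on N8 and O7 are gone in the product.

What is new in `C[C:6]1=[N:8][O:7][C@@H:2](c2ncco2)[O:5]1` is a ring of five atoms: C6, N8, O7, C2 and O5. C6 now bears the methyl group, O5 and its double bond to N8. C2 bears its hydrogen, the oxazole ring, O5 and O7, and is drawn with a defined configuration.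

Barriers from the separated molecules, in electronic energy, in the gas phase, on geometries optimised at B3LYP-D3(BJ)/def2-SVP.

This step's barrier reads 8.1 kcal/mol at B3LYP-D3(BJ)/def2-SVP and 10.6 kcal/mol at B3LYP-D3(BJ)/def2-TZVP, a move by +2.5 kcal/mol.

Among the 47 steps of its class computed alike the median move is +2.7 kcal/mol; between +1.5 kcal/mol and +3.6 kcal/mol lie eight of ten: this step lies inside that span.

Add the class's median to a barrier at B3LYP-D3(BJ)/def2-SVP: in eight of ten or more of these steps the sum lay within 1.2 kcal/mol of the barrier at B3LYP-D3(BJ)/def2-TZVP; on a next step of the class allow for as much.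

For this step the sum is 10.8 kcal/mol and the barrier at B3LYP-D3(BJ)/def2-TZVP 10.6 kcal/mol: 0.2 kcal/mol apart, within the allowance; taken as it is, the barrier at B3LYP-D3(BJ)/def2-SVP misses that at B3LYP-D3(BJ)/def2-TZVP by 2.5 kcal/mol; this step is itself among the 47 steps counted.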